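Take the drawing first, a bridged ring with a methoxy group and a methyl group on neighbouring saturated carbons: `CO[C@H]1[C@@H](C)[C@H:2]2[N:8]=[N:3][C@@H:7]1[CH:4]=[N:9]2>>CO[C@H]1[C@@H](C)[CH:2]=[N:9][CH:4]=[CH:7]1.[N:3]#[N:8]`. On the left, the methyl-bearing carbon is bonded to C2 and the methoxy-bearing carbon to C7. What joins C2 and C7? Two bridges do: N8 and N3 on one side, C4 and N9 on the other, each pair drawn with a double bond. Which bonds go? C7-N3 and N8-C2 break, and N3 and N8 leave as dinitrogen. In the product ring, C2-N9 rises to a double bond, C7-C4 rises to a double bond, and N9-C4 drops to a single bond. As drawn, from left to right, this step is a retro-Diels-Alder loss of dinitrogen from the bridged adduct of an azine and an alkene or allene.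

How high should the barrier be? The forecaster reasoned that both bonds should break in one pericyclic event with neither lagging much. It expected the incipient imine at C2 and the growing alkene at C4-C7 to give the transition structure some support. The forecaster concluded that the barrier should stay below that of nitrogen loss from saturated azo bicycles. And the energy of the whole step? The forecaster argued that a weak nitrogen-nitrogen double bond should become the very strong triple bond of free dinitrogen. It expected the new conjugation to contribute as well, and it expected a strongly downhill step.

Now to the calculation: unless something else is named, an energy here is an electronic energy at ωB97M-V/def2-TZVP on geometries from B3LYP-D3(BJ)/def2-SVP in the gas phase and a barrier is counted from the reactant at its lowest located minimum. For the saddle point you get a barrier that comes to 10.3 kcal/mol above the reactant at its lowest located minimum, in electronic energy at ωB97M-V/def2-TZVP//B3LYP-D3(BJ)/def2-SVP in the gas phase. The blind forecast of 22.0 kcal/mol for the barrier in electronic energy above the reactant at its lowest located minimum at ωB97M-V/def2-TZVP//B3LYP-D3(BJ)/def2-SVP in the gas phase was 11.7 kcal/mol too high.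

Is that the one number for this saddle point? Go through the kinds of energy. Zero-point energy comes first, with a barrier that comes to 8.4 kcal/mol above the reactant at its lowest located minimum, in electronic energy with zero-point energy at ωB97M-V/def2-TZVP//B3LYP-D3(BJ)/def2-SVP in the gas phase. The enthalpy of activation is the heat content of the saddle point minus that of the reactant, with vibrations and thermal motion included. Enthalpy yields a barrier that comes to 8.6 kcal/mol above the reactant at its lowest located minimum, in enthalpy at ωB97M-V/def2-TZVP//B3LYP-D3(BJ)/def2-SVP in the gas phase. Free energy brings a barrier that comes to 8.2 kcal/mol above the reactant at its lowest located minimum, in free energy (harmonic, 1 atm) at ωB97M-V/def2-TZVP//B3LYP-D3(BJ)/def2-SVP in the gas phase. The molar standard state shows a barrier that comes to 8.2 kcal/mol above the reactant at its lowest located minimum, in free energy (harmonic, 1 M) at ωB97M-V/def2-TZVP//B3LYP-D3(BJ)/def2-SVP in the gas phase. With the low modes treated after Grimme, you read a barrier that comes to 8.1 kcal/mol above the reactant at its lowest located minimum, in free energy (low modes after Grimme, 1 atm) at ωB97M-V/def2-TZVP//B3LYP-D3(BJ)/def2-SVP in the gas phase. The molar standard state there leaves a barrier that comes to 8.1 kcal/mol above the reactant at its lowest located minimum, in free energy (low modes after Grimme, 1 M) at ωB97M-V/def2-TZVP//B3LYP-D3(BJ)/def2-SVP in the gas phase.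

From where is all this counted? So far, from the reactant at its lowest located minimum. The reactant end of the path is a starting point of its own, and it carries a barrier that comes to 10.3 kcal/mol above the minimum at the reactant end of the path, in electronic energy at ωB97M-V/def2-TZVP//B3LYP-D3(BJ)/def2-SVP in the gas phase.

Where does the step lead? The two ends of the path show a reaction energy of -34.8 kcal/mol between the minima at the two ends of the path, in electronic energy at B3LYP-D3(BJ)/def2-SVP in the gas phase. They also show a reaction energy of -37.3 kcal/mol between the minima at the two ends of the path, in electronic energy at ωB97M-V/def2-TZVP//B3LYP-D3(BJ)/def2-SVP in the gas phase. The separate molecules give a reaction energy of -35.1 kcal/mol between the separate, relaxed molecules of the two sides, in electronic energy at ωB97M-V/def2-TZVP//B3LYP-D3(BJ)/def2-SVP in the gas phase. The blind forecast of -50.0 kcal/mol for the reaction energy in electronic energy between the separate, relaxed molecules of the two sides at ωB97M-V/def2-TZVP//B3LYP-D3(BJ)/def2-SVP in the gas phase was 14.9 kcal/mol too low.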